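Bonds to account for, reading `CC(C)/[CH:6]=[S+:2]/[O-:7].c1csc([CH:3]=[CH2:5])n1>>CC(C)[C@H:6]1[S:2][O:7][C@H:3](c2nccs2)[CH2:5]1` from left to right: C6-C5 forms, O7-C3 forms, C6-S2 drops to a single bond, and C5-C3 drops to a single bond.

As drawn, from left to right, this step is a 1,3-dipolar cycloaddition of a sulfine (a thiocarbonyl oxide) to an alkene.

Who is who, for later me. The sulfine, `CC(C)/[CH:6]=[S+:2]/[O-:7]`, has a three-atom core: C6 is doubly bonded to S2, S2 is singly bonded to O7, and the drawing puts a formal plus on S2 and a formal minus on O7. C6 carries one hydrogen and an isopropyl group. The alkene, `[CH2:5]=[CH:3]c1nccs1`, has a vinyl unit: C5 is the methylene end, with two hydrogens, and C3 carries one hydrogen and a thiazole ring. That ring is five-membered, with one sulfur and one nitrogen, and it is attached to C3 through the ring carbon standing between those two heteroatoms. Its sulfur and nitrogen are outside the labelled atoms and appear nowhere in the list of changing bonds.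

Now pair the ends. The sulfine carbon C6 goes to the methylene end C5, and the oxygen O7 goes to the substituted alkene carbon C3. The isopropyl-bearing carbon is therefore joined to the unsubstituted end of the vinyl unit, and the thiazole-bearing carbon gets the oxygen.

Walking round the product, `CC(C)[C@@H:6]1[CH2:5][C@@H:3](c2nccs2)[O:7][S:2]1`: C6, S2, O7, C3, C5 and back to C6, a five-membered ring with sulfur and oxygen side by side. C6 keeps its isopropyl group and its hydrogen and is bonded to S2 and C5. C3 keeps its thiazole ring and its hydrogen and is bonded to O7 and C5. C5 is now a ring methylene between C6 and C3. S2 has two single bonds, to C6 and O7, and the formal charges of the sulfine are gone from the drawing. C6 and C3 are stereocentres, each with its configuration drawn. S2-O7 is drawn as a single bond on both sides of the arrow, so the drawing alone says nothing about that bond.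

At the saddle point, the reacting atoms C6, S2, O7, C3 and C5 form a ring of five atoms, and the shape is exo.

A bond's progress is the share made of its change in Wiberg bond order from end to end of the path; the energies, electronic, in the gas phase, at B3LYP-D3(BJ)/def2-SVP, count from the complex of the two partners.

The step has a barrier of 11.8 kcal/mol and a reaction energy of -35.5 kcal/mol.

The saddle point in numbers: C6-C5 2.06 Å (bond order 0.47) and O7-C3 2.42 Å (bond order 0.21).

The 299 steps of its class, computed alike, have a median of 37% for how far the two forming bonds have come at the saddle point, and eight of ten lie between 33% and 39%; here it is 34% on the mean: this step lies at the lower edge of that span, within a point of its end.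

Halved at the median of their reaction energies, -30.6 kcal/mol, these steps show a median of 36% at the saddle points of the more downhill half and of 38% in the other half: in this class the bonds have come less far at the saddle points of the more downhill steps; this step is of the more downhill half.

Three classes, computed alike and ordered by their median reaction energies, each with that median and, behind it, the median of how far the bonds have come at its saddle points: a 1,3-dipolar cycloaddition of a nitrile sulfide to an alkyne, 205 steps: -75.4 kcal/mol, 18%; this step's class, 299 steps: -30.6 kcal/mol, 37%; a four-electron ring opening of a 1-azetine, 284 steps: -6.2 kcal/mol, 46%.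

Within 4 points of the median of this step's class: there lie eight of ten or more of its steps, and so much a next step of the class has to allow for; less far the more downhill that next step is. Oxidised sulfur needs a larger basis than def2-SVP. With the geometries unchanged, a better level, ωB97M-V/def2-TZVP, gives this step a barrier of 20.4 kcal/mol and a reaction energy of -30.5 kcal/mol. At ωB97M-V/def2-TZVP the median reaction energy for this step's class would be about -27 kcal/mol in place of -30.6 kcal/mol. At ωB97M-V/def2-TZVP the median reaction energy for the 1,3-dipolar cycloaddition of a nitrile sulfide to an alkyne would be about -83 kcal/mol in place of -75.4 kcal/mol.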